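`CC(=O)c1ccc([C@@H:2]([CH3:3])[O:1][CH:5]=[O:9])cc1>>CC(=O)c1ccc([CH:2]=[CH2:3])cc1.[O:1]=[CH:5][OH:9]`

`c1coc([C@@H:2]([CH3:3])[O:1][CH:5]=[O:9])c1>>c1coc([CH:2]=[CH2:3])c1.[O:1]=[CH:5][OH:9]`

Read from left to right, both reactions drawn here are of one class: each is an ester pyrolysis (syn elimination of an acid from a carboxylic or carbonic ester).

One thing differs between these two structures: the group on C2, a 4-acetylphenyl ring in the 4-acetylphenyl member and a 2-furyl ring in the 2-furyl member. The rest of each starting material is the same formate ester of a secondary alcohol. C2 carries one hydrogen, the methyl carbon C3, the ester oxygen O1 and the varied group. O1 is joined to the formyl carbon C5, which carries the carbonyl oxygen O9. H3 is the methyl hydrogen that is transferred. In both members H3-O9 forms, H3-C3 breaks and C2-O1 breaks. C3-C2 rises to a double bond, O1-C5 rises to a double bond and C5-O9 drops to a single bond. H3, C3, C2, O1, C5 and O9 form a ring of six atoms at the transition state. The varied group sits directly on C2, an atom whose bonds change. In the 4-acetylphenyl member the acetyl group stands para to C2 on a benzene ring. In the 2-furyl member C2 is attached to the furan ring at a carbon next to the ring oxygen. Each member gives formic acid, with the former H3 now on O9, and an alkene in which C2 and C3 form a vinyl group on the unchanged ring.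

The geometries come from B3LYP-D3(BJ)/def2-SVP for both levels; no lower barrier is named where the two lie within 1.0 kcal/mol; the zero of both barriers is the reactant at its lowest located minimum; the barriers are given in electronic energy, in the gas phase.

For the 4-acetylphenyl member the barrier at M06-2X/def2-TZVP is 52.9 kcal/mol, for the 2-furyl member it is 49.6 kcal/mol: the 2-furyl member has the lower barrier, by 3.3 kcal/mol.

The 4-acetylphenyl member comes to a barrier of 50.2 kcal/mol at ωB97M-V/def2-TZVP, the 2-furyl member to one of 47.2 kcal/mol, a gap of 3.0 kcal/mol with the 2-furyl member as the lower.

Set against M06-2X/def2-TZVP, ωB97M-V/def2-TZVP moves the 4-acetylphenyl member's barrier by -2.7 kcal/mol and the 2-furyl member's by -2.4 kcal/mol; the gap between the two, counted as the 2-furyl member's barrier less the 4-acetylphenyl member's, changes from -3.3 kcal/mol to -3.0 kcal/mol, by 0.3 kcal/mol.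

Taking the counted pairs of the class together, 154 pairs of 164 reactions, the median size of a barrier's move is 2.5 kcal/mol, that of a gap's move 0.3 kcal/mol; 0.8 kcal/mol or less is the move of eight gaps in ten; where the gap is called at M06-2X/def2-TZVP, in 100 pairs, the order holds at ωB97M-V/def2-TZVP in 98, turns in none and is too close to call in 2; this pair is one of those counted.

As for a further pair of this class, take the gap at M06-2X/def2-TZVP as the estimate of the gap at ωB97M-V/def2-TZVP, usually to within 0.8 kcal/mol; against a gap's 0.3 kcal/mol, a barrier's own median move is 2.5 kcal/mol: twice as much or more; what is counted is what the change of level does to a pair's gap, not the error of either level.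

This pair's own move of the gap, 0.3 kcal/mol, lies within the 0.8 kcal/mol that covers eight cases of ten; and the order stands: the lower barrier is the 2-furyl member's at M06-2X/def2-TZVP and at ωB97M-V/def2-TZVP.

How often such an estimate holds was counted on some computed cases of the class; for further cases it may hold less often.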